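`[N-:3]=[N+:6]=[O:5].C[C:1](C)=[CH:7]C=O>>C[C:1]1(C)[O:5][N:6]=[N:3][C@H:7]1C=O`

`[N-:3]=[N+:6]=[O:5].CC(=O)O[CH:7]=[C:1](C)C>>CC(=O)O[C@@H:7]1[N:3]=[N:6][O:5][C:1]1(C)C`

As drawn, from left to right, either reaction is a 1,3-dipolar cycloaddition of nitrous oxide to an alkene.

The formyl member and the acetoxy member share one partner and one set of reacting atoms. Nitrous oxide is an open chain of three atoms: N3 at one end with the negative formal charge, N6 in the centre with the positive formal charge, and O5 at the other end. Each alkene has a double bond between C1 and C7; C1 carries two methyl groups, and C7 carries one hydrogen. Two bonds form in both reactions: O5-C1 closes the ring at one end and N3-C7 closes it at the other. As drawn, O5-N6 drops to a single bond and C1-C7 drops to a single bond, while N3 and N6 stay joined by a double bond in the drawing.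

The one group that is changed sits on C7, an atom that gains a bond. In the formyl member it is an aldehyde group, joined to C7 through its carbonyl carbon. In the acetoxy member it is an acetate ester group, joined to C7 through its single-bonded oxygen. Each product is a five-membered ring of C1, O5, N6, N3 and C7, with the two methyl groups on C1 and, on C7, one hydrogen and the formyl or acetoxy group.

At 1.0 kcal/mol or less a gap counts as too close to call; every barrier below is an electronic energy in the gas phase; for either member a barrier is the height above the separated molecules; both levels use one set of geometries, optimised at B3LYP-D3(BJ)/def2-SVP.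

The barriers at M06-2X/def2-TZVP are 31.2 kcal/mol for the formyl member and 33.4 kcal/mol for the acetoxy member; the formyl member's is the lower by 2.2 kcal/mol.

The formyl member comes to a barrier of 28.4 kcal/mol at ωB97M-V/def2-TZVP, the acetoxy member to one of 30.0 kcal/mol: the formyl member has the lower barrier, by 1.6 kcal/mol.

Set against M06-2X/def2-TZVP, ωB97M-V/def2-TZVP moves the formyl member's barrier by -2.8 kcal/mol and the acetoxy member's by -3.4 kcal/mol: the gap (the acetoxy member's barrier less the formyl member's) goes from +2.2 kcal/mol to +1.6 kcal/mol and so moves by 0.6 kcal/mol.

Across 107 counted pairs of 124 reactions in this class, by size, the median move is 3.0 kcal/mol for a barrier and 0.2 kcal/mol for a gap, and eight gaps of ten move by 0.3 kcal/mol or less; among the 56 pairs with a called gap at M06-2X/def2-TZVP the order is the same at ωB97M-V/def2-TZVP for 52, the other way round for none and too close to call for 4; this pair is among those counted.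

For a further pair of this class, the gap at M06-2X/def2-TZVP carries over to ωB97M-V/def2-TZVP as it is, within 0.3 kcal/mol in eight cases of ten; the barriers themselves move at least twice as far: 3.0 kcal/mol in the median against 0.2 kcal/mol; these numbers are on the change of level alone, not on how true either level is.

For this pair the gap's move is 0.6 kcal/mol: beyond the 0.3 kcal/mol that covers eight cases of ten; the order of the two holds, with the formyl member the lower at M06-2X/def2-TZVP as at ωB97M-V/def2-TZVP.

How often such an estimate holds was counted on some computed cases of the class; for further cases it may hold less often.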